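I start with the drawing: `O=C[C:8]([CH:9]=[CH2:6])=[CH2:1].Clc1ccccc1[CH:2]=[O:5]>>O=C[C:8]1=[CH:9][CH2:6][C@@H:2](c2ccccc2Cl)[O:5][CH2:1]1`. The formyl group sits on C8 of the diene `[CH2:6]=[CH:9][C:8](=[CH2:1])C=O`. C1 and C6 are its two methylene ends. C1 is bonded to C8, and C6 is bonded to C9. The partner is an aldehyde, and its carbon C2 carries the 2-chlorophenyl group. In the other member that group is difluoromethyl, in `[O:5]=[CH:2]C(F)F`. That is the one change. It sits directly on C2, an atom that gains a bond, and one bond away from O5. Two bonds form: C6-C2 and C1-O5. C2-O5, C1-C8 and C6-C9 drop to single bonds. C9-C8 rises to a double bond. The product ring has six atoms: C8, C9, C6, C2, O5 and C1.

Now the forecast from the structures alone. The forecaster reasoned that an aldehyde would be a sluggish partner. It thought the attack of C6 on C2 would be the decisive event. The forecaster argued that two fluorines would pull density from C2 and sharpen its electrophilicity. It expected the difluoromethyl group to have no conjugation to give up. The forecaster assumed that the aryl ring would lose its conjugation with the carbonyl on the way to the transition state. The chlorine was thought to offer only a weak and remote pull. The forecaster concluded that the difluoromethyl member would have the lower barrier, and it guessed a size for the gap.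

Here the level is ωB97M-V/def2-TZVP//B3LYP-D3(BJ)/def2-SVP in the gas phase, energies are told in electronic energy and a barrier is measured from the separated molecules, save where something else is named. The members are compared by their exo transition states, and the endo ones are left out. On the ordering of the pair, the blind forecast that the difluoromethyl member would have the lower barrier holds: the barrier in electronic energy above the separated molecules at ωB97M-V/def2-TZVP//B3LYP-D3(BJ)/def2-SVP in the gas phase for the 2-chlorophenyl member, 21.5 kcal/mol, is higher than that for the difluoromethyl member, 17.0 kcal/mol. As for the size of the gap, the blind forecast of 4.0 kcal/mol for the gap by which the difluoromethyl member would lie below the other, both barriers taken in electronic energy above the separated molecules at ωB97M-V/def2-TZVP//B3LYP-D3(BJ)/def2-SVP in the gas phase, came out 0.5 kcal/mol too small, which counts as a hit. Going from the 2-chlorophenyl member across to the difluoromethyl member, the barrier in electronic energy above the separated molecules at ωB97M-V/def2-TZVP//B3LYP-D3(BJ)/def2-SVP in the gas phase of the difluoromethyl member lies 4.5 kcal/mol below that of the 2-chlorophenyl member.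

Now I look at the two saddle points. The change sits on C2. I take C6-C2 now. C6-C2 at the transition state of the 2-chlorophenyl member, 2.22 Å, is longer than that bond at the transition state of the difluoromethyl member, 2.13 Å. Next comes C1-O5, the bond that O5 makes to the diene. C1-O5 at the transition state of the 2-chlorophenyl member, 1.86 Å, is shorter than that bond at the transition state of the difluoromethyl member, 2.01 Å.

How evenly do the two forming bonds change? By bond order is meant the Wiberg bond order in the IAO basis, at B3LYP-D3(BJ)/def2-SVP. The synchronicity at the transition state of the difluoromethyl member, 0.95, is larger than that at the transition state of the 2-chlorophenyl member, 0.87. How far have they come? The mean share of their change in bond order that the two forming bonds have made at the transition state of the 2-chlorophenyl member, 43%, and that at the transition state of the difluoromethyl member, 39%, are about the same. I place each saddle point on its path: the transition state of the 2-chlorophenyl member is central, and the transition state of the difluoromethyl member is early.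

Where does each step end? The reaction energy in electronic energy between the separate, relaxed molecules of the two sides at ωB97M-V/def2-TZVP//B3LYP-D3(BJ)/def2-SVP in the gas phase for the difluoromethyl member, -37.6 kcal/mol, is lower than that for the 2-chlorophenyl member, -30.5 kcal/mol.

Does the C6-C2 distance at the transition state go along with the barrier?

In this pair the lower barrier in electronic energy above the separated molecules at ωB97M-V/def2-TZVP//B3LYP-D3(BJ)/def2-SVP in the gas phase goes with the shorter C6-C2 distance at the transition state.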